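`O=[CH:7][N:9](O)[CH2:3][CH3:6]`

What sits on the reacting atoms? The nitrogen N9 bears a hydroxyl group, a formyl group whose carbon is C7, and an ethyl group, with the methylene carbon C3 on nitrogen and the methyl carbon C6 beyond it. C7 carries one hydrogen and the carbonyl oxygen, and C3 carries two hydrogens. Here is the step as drawn: `O=[CH:7][N:9](O)[CH2:3][CH3:6]>>O[N:9]=[CH2:3].O=[CH:7][CH3:6]`. A carbon-carbon bond forms, a carbon-carbon bond breaks, a carbon-nitrogen bond breaks and a carbon-nitrogen single bond becomes a double bond: this pattern the step shares with the other members of its class, steps that start from one molecule, all from two public data sets, all recomputed alike. The sorting looks at the changing bonds and at which of them share an atom, at nothing beyond in the molecule; the members hold up to 10 non-hydrogen atoms.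

What are you looking at, then? The reactant is a formamide, and you start from this one molecule and end with two. Which bonds change, and between which atoms? Begin at the methyl carbon, with its three hydrogens. The C3-C6 bond breaks, and you see C6 attached to the formyl carbon on the other side: C6-C7 forms. And the formyl carbon? It parts from nitrogen: N9-C7 breaks. What about the nitrogen and the methylene carbon? C3-N9 rises to a double bond. How do these atoms stand at the saddle point? There C3, C6, C7 and N9 form a ring of four atoms. What is new in the products? C7 now bears the methyl group where it bore nitrogen, which makes acetaldehyde, and C3 is now a methylene end, double-bonded to N9, in formaldoxime.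

Both barriers are electronic energies in the gas phase, counted from the minimum at the reactant end of the path, on geometries from B3LYP-D3(BJ)/def2-SVP. Between M06-2X/def2-TZVP and ωB97M-V/def2-TZVP this step's barrier moves by -0.1 kcal/mol: from 97.5 kcal/mol to 97.4 kcal/mol. Its class, 162 steps computed alike, has a median of -0.3 kcal/mol for that change, with eight of ten from -1.4 kcal/mol to +1.0 kcal/mol: this step lies inside that span. A small median move, -0.3 kcal/mol: the allowance is what to mind; for a next step computed alike expect the barrier at ωB97M-V/def2-TZVP within 1.3 kcal/mol of its barrier at M06-2X/def2-TZVP plus the class's median: of the steps counted, eight of ten or more bear that out. For this step the sum of 97.5 kcal/mol and the median is 97.2 kcal/mol; the barrier at ωB97M-V/def2-TZVP is 97.4 kcal/mol, 0.2 kcal/mol away, within the allowance; without the median the distance is 0.1 kcal/mol; here the barrier at M06-2X/def2-TZVP taken as it is lies nearer than the sum. The 162 steps counted include this step.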